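A: The forecaster could see the drawn step, the bonds that change, the level and the medium. It could see no number of the calculation. The step as drawn is `CCC(=O)[c:3]1[cH:1][cH:9][c:13]([O:5][CH2:11][CH:12]=[CH2:7])[cH:2][cH:4]1>>CCC(=O)[C:3]1=[CH:1][C@H:9]([CH2:7][CH:12]=[CH2:11])[C:13](=[O:5])[CH:2]=[CH:4]1`.

B: What class of step is that?

A: As drawn, from left to right, this step is a Claisen-type [3,3]-sigmatropic rearrangement of an allyl vinyl or allyl aryl ether, sulfide or amine.

B: Read the structures for me. What changes on the drawing?

A: C9-C7 forms and O5-C11 breaks. C9 sits next to C13, and C13 carries O5, the ether oxygen of the allyl chain. That chain runs from O5 through C11 and C12 to C7. In the product C11-C12 rises to a double bond, C12-C7 drops to a single bond and C13-O5 rises to a double bond. C9 now carries the allyl chain and one hydrogen. A ketone group stands on C3, across the ring from C13, in both structures.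

B: What did the forecaster make of the ketone group?

A: The forecaster reasoned that it would pull electron density away from O5. It expected this pull to weaken the help that O5 gives to the breaking of O5-C11. That should raise the barrier. The forecaster also reasoned that the ketone would stabilize the developing dienone system, and that this would partly offset the first effect.

B: And the position of the saddle point along the path?

A: The forecaster argued that giving up the benzene ring should push the transition state later. It judged that the ring would still be largely intact and that the new bond would be far from formed. It concluded that the transition state would be central.

B: Bond lengths?

A: The forecaster expected O5-C11 to be stretched beyond its normal length. It expected C9-C7 to be still long at the saddle point.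

B: Then to the calculation. Which energies do we read?

A: Unless the sentence names something else, read every energy as free energy (harmonic, 1 atm) at ωB97M-V/def2-TZVP on geometries from B3LYP-D3(BJ)/def2-SVP in the gas phase and every barrier as measured from the reactant at its lowest located minimum.

B: How high is the climb from the reactant?

A: The calculation gives a barrier of 40.5 kcal/mol above the reactant at its lowest located minimum, in free energy (harmonic, 1 atm) at ωB97M-V/def2-TZVP//B3LYP-D3(BJ)/def2-SVP in the gas phase. The blind forecast of 33.0 kcal/mol for the barrier in free energy (harmonic, 1 atm) above the reactant at its lowest located minimum at ωB97M-V/def2-TZVP//B3LYP-D3(BJ)/def2-SVP in the gas phase turned out 7.5 kcal/mol too low.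

B: Where does the path end?

A: The path closes with a reaction energy of 9.9 kcal/mol between the reactant and the product, each at its lowest located minimum, in free energy (harmonic, 1 atm) at ωB97M-V/def2-TZVP//B3LYP-D3(BJ)/def2-SVP in the gas phase.

B: Now the saddle point itself, starting from the new bond.

A: The optimised product has C9-C7 at 1.57 Å at the product end of the path, and the saddle point has C9-C7 at 2.21 Å at the transition state. The forecast of 2.28 Å for C9-C7 turned out 0.07 Å too long, which counts as a hit.

B: And the bond that breaks?

A: The optimised reactant has O5-C11 at 1.42 Å at the reactant end of the path, and the saddle point has O5-C11 at 2.16 Å at the transition state. The forecast of 2.02 Å for O5-C11 turned out 0.14 Å too short, which counts as a hit.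

B: What motion carries the molecule across?

A: The saddle point has a single imaginary frequency of 359i cm-1. C9-C7 makes up 52% of the stretching of the two forming and breaking bonds in the imaginary mode, and O5-C11 makes up 48% of the stretching of the two forming and breaking bonds in the imaginary mode. The path runs in one stage. The ring in which the bonds form and break is a chair: its six atoms lie roughly as in the chair form of cyclohexane, not as in its boat form.

B: What do the two ends of the allyl chain carry at the start and at the saddle point?

A: Bond orders are Wiberg bond orders in the IAO basis and charges are IAO charges, at B3LYP-D3(BJ)/def2-SVP. The chain shows a charge of -0.04 e on C11 at the reactant end of the path beside a charge of -0.15 e on C11 at the transition state. At its other end stand a charge of -0.28 e on C7 at the reactant end of the path and a charge of -0.19 e on C7 at the transition state.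

B: And the bond orders?

A: The two bonds in question stand at a bond order of 0.36 for C9-C7 and a bond order of 0.27 for O5-C11. Along the chain come a bond order of 1.53 for C11-C12 and a bond order of 1.42 for C12-C7, and at the oxygen a bond order of 1.47 for C13-O5. In the ring the calculation has a bond order of 1.16 for C9-C13, a bond order of 1.29 for C9-C1 and a bond order of 1.49 for C1-C3. The ring also has a bond order of 1.61 for C4-C2.

B: How far has each bond come?

A: C9-C7 has made 39% of its change in bond order, and O5-C11 has made 72% of its change in bond order. O5-C11 is further along than C9-C7 at the transition state, and along the path O5-C11 changes before C9-C7. The two forming and breaking bonds have made 55% of their change in bond order on average at the transition state. The blind forecast that the transition state would be central holds: this is a central transition state.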